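The bonds that have to be made, and any that have to be broken, are read between the labelled atoms of `CC(C)C[C:3]#[N+:5][S-:9].CS[CH:8]=[CH2:1]>>CS[C@@H:8]1[S:9][N:5]=[C:3](CC(C)C)[CH2:1]1`. As drawn, from left to right, this step is a 1,3-dipolar cycloaddition of a nitrile sulfide to an alkene. Two bonds form, C3-C1 and S9-C8, and no pair of atoms in the drawing comes apart. The left-hand partner `CC(C)C[C:3]#[N+:5][S-:9]` is the nitrile sulfide: C3 carries an isobutyl group through its methylene carbon and is triply bonded to N5, which bears a formal positive charge and is joined to S9, which bears a formal negative charge. The right-hand partner `[CH2:1]=[CH:8]SC` is methyl vinyl sulfide: C8 carries a hydrogen and the methylthio group and is doubly bonded to C1, a methylene end. In the product `CS[C@H:8]1[CH2:1][C:3](CC(C)C)=[N:5][S:9]1`, a neutral molecule with no formal charges, C1-C8 drops to a single bond and C3-N5 is drawn as a double bond. The new bonds close a five-membered ring of S9, N5, C3, C1 and C8. C8, the carbon with the methylthio group, is now bonded to S9, so it carries two sulfur atoms, and it is a stereocentre, drawn with one defined configuration. A reaction energy is the difference between the separate, relaxed molecules of the two sides; one set of geometries, optimised at B3LYP-D3(BJ)/def2-SVP, serves both levels; all energies are electronic energies in the gas phase. This step's reaction energy is -34.6 kcal/mol at B3LYP/def2-SVP and -45.2 kcal/mol at B3LYP-D3(BJ)/def2-SVP; that is a shift of -10.6 kcal/mol. For this class (792 counted steps), the shift has its median at -10.1 kcal/mol; -11.9 kcal/mol to -8.1 kcal/mol holds eight of ten; this step is among those counted and lies inside that span. Given a further step of the class, the reaction energy at B3LYP-D3(BJ)/def2-SVP is estimated as the one at B3LYP/def2-SVP less 10.1 kcal/mol, usually to within 2.0 kcal/mol (how far that span reaches from its median); such a margin covers the move from one level to the other and says nothing of the error left at the second. Worked on this step, -34.6 kcal/mol less 10.1 kcal/mol makes -44.7 kcal/mol; the value computed at B3LYP-D3(BJ)/def2-SVP is -45.2 kcal/mol; the two values lie 0.5 kcal/mol apart, inside the margin.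

How often such an estimate holds was counted on some computed cases of the class; for further cases it may hold less often.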